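In `CN(C)[C:9]([O:2][CH2:4][C:5](C)=[CH2:3])=[S:6]>>CN(C)[C:9](=[O:2])[S:6][CH2:3][C:5](C)=[CH2:4]`, S6-C3 has to form and O2-C4 has to break. The step drawn here, read from left to right, is a [3,3] rearrangement of an O-allylic thiono compound to the S-allylic thiolo compound, drawn as one step. The reactant is an open chain built around C9, which bears a dimethylamino group, a double bond to S6 and a single bond to O2. O2 is joined to C4, a methylene carbon, and C4 to C5, which bears a methyl group and a double bond to C3, the methylene end of the reactant. The product is an isomer of the reactant, also an open chain and also free of formal charges. In it S6 is bonded to both C9 and C3, while O2 is bonded to C9 alone. At C9, S6-C9 drops to a single bond and C9-O2 rises to a double bond, the carbonyl of the product. In the carbon chain, C5-C3 drops to a single bond and C4-C5 rises to a double bond. C3 is the methylene carbon attached to S6 in the product, and C4 is the methylene end of the product, with two hydrogens on it. One set of geometries, optimised at B3LYP-D3(BJ)/def2-SVP, serves both levels; by reaction energy is meant the difference between the reactant and the product, each at its lowest located minimum; the energies are electronic, in the gas phase. The reaction energy of this step is -11.8 kcal/mol at B3LYP-D3(BJ)/def2-SVP, -13.8 kcal/mol at B3LYP-D3(BJ)/def2-TZVP; that is a shift of -2.0 kcal/mol. For this class (367 counted steps), the median shift is -2.3 kcal/mol, with eight of ten between -2.7 kcal/mol and -1.8 kcal/mol; among those counted, this step lies inside that span. As to a further step of the class, the reaction energy at B3LYP-D3(BJ)/def2-TZVP is estimated as the one at B3LYP-D3(BJ)/def2-SVP less 2.3 kcal/mol, usually to within 0.5 kcal/mol, that span's farthest reach from its median; the margin tells how well the one level can stand in for the other in this class, not how accurate either is. This step by the rule: -11.8 kcal/mol less 2.3 kcal/mol comes to -14.1 kcal/mol, against -13.8 kcal/mol at B3LYP-D3(BJ)/def2-TZVP; the two values lie 0.3 kcal/mol apart, inside the margin; without the median shift the two values lie 2.0 kcal/mol apart.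

How often such an estimate holds was counted on some computed cases of the class; for further cases it may hold less often.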